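For these notes, two reactions, the acetoxymethyl member and then the phenyl member: `[F:8][C:7][F:6].CC(=O)OCC(C)(C)[C:4]#[CH:3]>>CC(=O)OCC(C)(C)[C:4]1=[CH:3][C:7]1([F:8])[F:6]` and `[F:8][C:7][F:6].CC(C)(c1ccccc1)[C:4]#[CH:3]>>CC(C)(c1ccccc1)[C:4]1=[CH:3][C:7]1([F:8])[F:6]`.

The pair shown is made of two reactions of a single class: each time, from left to right as drawn, an addition of a singlet carbene to an alkyne (a cyclopropene forms).

Same in both reactions: the left-hand side holds difluorocarbene, with C7 carrying F6 and F8, and a terminal alkyne, with a hydrogen on C3 and, on C4, a carbon bearing two methyl groups. The right-hand side is a single molecule, the cyclopropene. It has two bonds that the left-hand side lacks, C7-C3 and C7-C4, and these close a three-membered ring of C3, C4 and C7. No bond is gone outright: C3-C4 is drawn triple on the left-hand side and double in the ring on the right-hand side.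

The one changed group hangs on the carbon bonded to C4. In the acetoxymethyl member, that carbon bears a methylene whose oxygen carries an acetyl group. In the phenyl member, it bears a phenyl ring directly. On both sides of each reaction, then, the group stands on the atom next to C4, and on none of the atoms whose bonds change.

Neither the level nor the medium changes: each number is a reaction energy at B3LYP-D3(BJ)/def2-SVP in the gas phase; for both members the reaction energy is taken between the separate, relaxed molecules of the two sides, right-hand side less left-hand side; structures are not part of the comparison: reactants and products are those of B3LYP-D3(BJ)/def2-SVP, and so are the harmonic frequencies; lower means further towards the negative; at 1.0 kcal/mol or less apart, two reaction energies are too close to call; in the zero-point-corrected energy each molecule's electronic energy is raised by the zero-point energy of its harmonic vibrations.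

The acetoxymethyl member's reaction energy in electronic energy amounts to -59.6 kcal/mol, the phenyl member's to -58.6 kcal/mol: a difference of 1.0 kcal/mol, too close to call.

The acetoxymethyl member has a reaction energy of -55.9 kcal/mol in the zero-point-corrected energy, the phenyl member one of -54.7 kcal/mol; the difference comes to 1.2 kcal/mol, and the lower value belongs to the acetoxymethyl member.

Run the phenyl member's reaction forwards and the acetoxymethyl member's backwards, on paper: the energy of that exchange is the phenyl member's reaction energy less the acetoxymethyl member's.

As the kind of energy changes, the acetoxymethyl member's reaction energy shifts by +3.7 kcal/mol, the phenyl member's by +3.9 kcal/mol; that takes the difference from +1.0 kcal/mol to +1.2 kcal/mol: a change of 0.2 kcal/mol.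

Within the class (249 counted pairs from 147 reactions), the median sizes are 3.7 kcal/mol for the shift of a reaction energy and 0.1 kcal/mol for the change of a difference; in eight pairs out of ten the change stays at 0.2 kcal/mol or less; of 101 pairs with a lower member in electronic energy, that member is still the lower in the zero-point-corrected energy in 96, the other one in none, and the call is too close in 5; this pair was itself counted for the class.

On a further pair from this class, estimate the difference in the zero-point-corrected energy by the one in electronic energy; eight times out of ten the two lie within 0.2 kcal/mol; the lower member stays the lower in 96 of 101 pairs that can be ranked; one reaction energy alone shifts by 3.7 kcal/mol in the median, at least double the 0.1 kcal/mol of a difference; agreement between the two settings is counted; the accuracy of the harmonic treatment is a separate matter.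

Held against that rule, this pair's difference changes by 0.2 kcal/mol, within the rule's 0.2 kcal/mol; no ranking can be given in electronic energy; in the zero-point-corrected energy the acetoxymethyl member is the lower.

How often such an estimate holds was counted on some computed cases of the class; for further cases it may hold less often.

With the geometries unchanged, a better level, ωB97M-V/def2-TZVP, gives electronic reaction energies of -51.7 kcal/mol for the acetoxymethyl member and -51.0 kcal/mol for the phenyl member.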